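Picture yourself handed `C[C@@H:3]([O:2]N)[CH2:4][CH:1]=O` and told that it splits into `C[CH:3]=[CH2:4]` and `N[O:2][CH:1]=O`. What would you think on seeing that? The forecaster thought of a ring of four atoms in which only sigma bonds are exchanged (a mistake, since a C3-C4 pi bond also forms) and no hydrogen moves. The forecaster reasoned that such an arrangement should cost a great deal of energy.

Let us read the structures ourselves. In the reactant, O2 sits on C3 and carries the amino group, C3 also bears a methyl group, C4 is the methylene between C3 and C1, and C1 is the aldehyde carbon. In the products, O2 is bonded to C1. So C1-O2 forms, C4-C1 breaks, C3-O2 breaks, and C3-C4 rises to a double bond. The four labelled atoms make up the ring.

What might ease the step? The forecaster argued that the amino group should make O2 both a leaving group at C3 and a nucleophile toward C1. It reasoned that the methyl group on C3 would support positive character there as O2 departs. The forecaster pictured a charge-separated saddle point with the new carbon-oxygen bond partly made and the carbon-carbon bond stretched but still bonding. The forecaster held that a medium without solvent would do nothing to steady such charges, so the barrier was expected to stay high. The forecaster judged that the reorganisation should stand about in the middle between the two sides, so it guessed a central transition state.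

Now the calculation. What does the ring look like at the saddle point? The geometry has C1-O2 at 1.64 Å and C4-C1 at 1.86 Å and C3-O2 at 2.06 Å at the transition state. To put bonding and charge into numbers you need a convention: the bond orders are of Wiberg's kind, in the IAO basis and the charges are IAO charges, at B3LYP-D3(BJ)/def2-SVP on the data set's geometries. For the two breaking bonds, the bond order of C4-C1 at the transition state, 0.54, is larger than that of C3-O2, 0.27. The calculation gives for the new bond a C1-O2 bond order of 0.64 at the transition state, and for the future double bond a C3-C4 bond order of 1.32. How far has each bond come? C1-O2 stands at 57% of its change in bond order, C4-C1 stands at 46% of its change in bond order, and C3-O2 stands at 72% of its change in bond order. Comparing the two breaking bonds, at the transition state, C3-O2 is further along than C4-C1. Across the three, the three forming and breaking bonds have made 58% of their change in bond order on average at the transition state, and the calculation gives a synchronicity of 0.88 at the transition state.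

And the charges around the ring? On the two carbons of the future alkene the calculation finds a charge of 0.10 e on C3 at the transition state and a charge of -0.36 e on C4. The other two ring atoms carry a charge of 0.33 e on C1 and a charge of -0.35 e on O2.

How high is the saddle point? Here you need to know what is being counted: energies are given in electronic energy at B3LYP-D3/TZVP in the gas phase, unless something else is named, and a barrier is counted from the reactant as the data set optimised it on its own. The energies are the RGD1 data set's own, at B3LYP-D3/TZVP; the set assigned the saddle point to this reaction with a trained classifier and reports no path followed from it at a DFT level; bond orders and charges are ours, at B3LYP-D3(BJ)/def2-SVP on the data set's geometries. The calculation gives a barrier of 48.8 kcal/mol in electronic energy at B3LYP-D3/TZVP in the gas phase (above the reactant as the data set optimised it on its own). Between the two sides it gives a reaction energy of 6.0 kcal/mol in electronic energy at B3LYP-D3/TZVP in the gas phase (between the molecules of the two sides, each as the data set optimised it on its own). For the way back, from propene and the formate ester, it gives a 42.8 kcal/mol reverse barrier in electronic energy at B3LYP-D3/TZVP in the gas phase (above the separate products, each as the data set optimised it on its own).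

Now take the guesses one at a time. On the energy: the blind forecast of 50.0 kcal/mol for the barrier in electronic energy at B3LYP-D3/TZVP in the gas phase (above the reactant as the data set optimised it on its own) came out 1.2 kcal/mol too high, which counts as a hit. On the forming bond: the blind forecast of 1.95 Å for C1-O2 at the transition state came out 0.31 Å too long. On the breaking carbon-carbon bond: the forecast of 2.15 Å for C4-C1 came out 0.29 Å too long. On where the saddle point lies: the blind forecast that the transition state would be central holds: the saddle point is central.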